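At the reactant end of the path lie two separate molecules, the azide `C=CN=[N+]=[N-]` and the alkyne `C#CCOCC`, and no bond between them has started to change. The reaction as drawn, with labels on the reacting atoms, is `C=C[N:8]=[N+:1]=[N-:9].CCOC[C:3]#[CH:7]>>C=C[n:8]1[n:1][n:9][cH:7][c:3]1COCC`. The step drawn here, read from left to right, is a 1,3-dipolar cycloaddition of an azide to an alkyne.

In the azide, three nitrogens form a chain: N1 stands in the middle, N8 carries the vinyl group, and N9 is the free end of the chain. In the alkyne, C3 and C7 share the triple bond. C7 is the terminal carbon and bears a hydrogen, while C3 carries the ethoxymethyl group. The structure on the right of the arrow holds a five-membered ring made of N8, N1, N9, C7 and C3. Three of its atoms come from the azide and two from the alkyne. Two bonds form, N8-C3 and N9-C7, so each end of the nitrogen chain ends up joined to one carbon of the former triple bond. N1 takes on no new partner. The hydrogen remains on C7, and the ethoxymethyl group remains on C3. The vinyl group on N8 and the ethoxymethyl group on C3 therefore sit on neighbouring ring atoms.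

Energies and bond orders now enter the account. Here, unless the sentence names something else, read every energy as electronic energy at B3LYP-D3(BJ)/def2-SVP in the gas phase and every barrier as measured from the complex of the two partners. In addition, the bond orders are of Wiberg's kind, in the IAO basis and the charges are IAO charges.

The two distances to follow along the path are those of N8-C3 and N9-C7. 3% into the stretch of the path in which the bonds change, the electronic energy at B3LYP-D3(BJ)/def2-SVP in the gas phase stands at 10.7 kcal/mol above the complex of the two partners; N8-C3 is 2.46 Å long (bond order 0.07), N9-C7 is 2.50 Å long (0.08).

How high is the barrier of this step? The calculation finds a barrier of 16.6 kcal/mol at B3LYP-D3(BJ)/def2-SVP in the gas phase, in electronic energy, above the complex of the two partners. Beside it stands a barrier of 22.0 kcal/mol at ωB97M-V/def2-TZVP//B3LYP-D3(BJ)/def2-SVP in the gas phase, in electronic energy, above the complex of the two partners.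

Where does the transition state lie? The transition state comes at 31% of the stretch of the path in which the bonds change.

How far have the forming bonds come at that saddle point? The two forming bonds have made 22% of their change in bond order at the transition state, on average: by that measure (under 40% early, over 60% late) it is early; where it lies on the way, in per cent of the stretch, is another measure. As for the shape of the profile, the path runs in one stage.

Past the transition state, the same two pairs of atoms are the ones to read, N8 with C3 and N9 with C7. 75% into the stretch of the path in which the bonds change, the electronic energy at B3LYP-D3(BJ)/def2-SVP in the gas phase stands at 20.6 kcal/mol below the complex of the two partners; N8-C3 is 1.80 Å long (bond order 0.83), N9-C7 is 1.55 Å long (1.04).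

The path goes on beyond the point at 75% of that stretch: the energy there is still 47.5 kcal/mol above the minimum at the product end of the path. For the step as a whole, the calculation gives a reaction energy of -68.1 kcal/mol at B3LYP-D3(BJ)/def2-SVP in the gas phase, in electronic energy, between the minima at the two ends of the path.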